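What has to change in `[CH:6]#[N+:3][NH-:1].C=CC[CH:7]=[CH2:8]>>C=CC[C@@H:7]1[NH:1][N:3]=[CH:6][CH2:8]1`, and how high is the barrier on the way there?

Two bonds have to be made, C6-C8 and N1-C7, and nothing has to break outright: C6-N3 drops to a double bond and C8-C7 drops to a single bond. Look at the left-hand partner. It is a chain of three heavy atoms: C6 carries one hydrogen and a triple bond to N3, N3 bears a formal plus charge, and N1 carries one hydrogen and a formal minus charge. N3-N1 is drawn as a single bond on both sides of the arrow, so the drawn structures show it no change. The ends of this chain, C6 and N1, are the two atoms that take on new partners.

The right-hand partner has five carbons in a row, with a double bond at each end and a methylene group between the double bonds. One of these double bonds reacts, the one between C7 and C8: C8 is the terminal carbon, and C7 is the inner carbon, joined to the methylene group. The other double bond appears unchanged in the product, as part of the allyl group on C7.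

Now join the ends. C6 bonds to the terminal carbon C8, and N1 bonds to the inner carbon C7. The drawn product has a ring of five atoms, with C7, N1, N3, C6 and C8 in that order around it. In this ring N3 is double-bonded to C6 and singly bonded to N1, C8 has become a methylene group, and C7 is a stereocentre bearing the allyl group and one hydrogen. Both formal charges are gone. No hydrogen changes its atom: N1 and C6 each keep theirs. C6-C8 and N1-C7 form in the same step, and at the saddle point the reacting atoms form a ring of five atoms.

Energies are electronic, at B3LYP-D3(BJ)/def2-SVP; the barrier is counted from the complex of the two partners; each number in a solvent rests on single points at the gas-phase geometries and is set against the gas phase; 0.5 kcal/mol or less counts as about the same. The calculation finds a barrier of 8.1 kcal/mol in the gas phase for this step. Acetonitrile raises the barrier by 1.4 kcal/mol in the conductor-like model and raises it by 0.8 kcal/mol in SMD. Toluene raises the barrier by 0.8 kcal/mol in the conductor-like model and raises it by 0.2 kcal/mol in SMD: the second counts as about the same as in the gas phase. Acetonitrile leaves the barrier 0.6 kcal/mol above where toluene leaves it, both in the conductor-like model. The charges are IAO charges. The labelled atoms are C6, N3 and N1 of the chain and C7 and C8 of the reacting double bond; at them C6-C8 and N1-C7 form, C6-N3 drops to a double bond and C8-C7 drops to a single bond. Signs aside, the labelled atoms bear 0.19 e less charge at the transition state than at the reactant end of the path. Of every 100 steps computed alike whose labelled atoms bear over 0.10 e less charge, signs aside, at the transition state, acetonitrile in the conductor-like model lowers the barrier in 31, leaves it about the same in 36 and raises it in 33: this step is one of the 33 with the higher barrier; in SMD acetonitrile raises this step's barrier.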